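`[H]/[N:4]=[N:1]\C.C[NH:9][CH2:3][NH2:6]`

Student: If I swap the methyl group on N1 for a vinyl group, what happens to this step?

Tutor: Begin with what is changed. In one member the diazene is `[H]/[N:4]=[N:1]\C`, in the other it is `[H]/[N:4]=[N:1]\C=C`. The group on N1 is the single difference, and the partner `C[NH:9][CH2:3][NH2:6]` stays as it is. N1 is itself a reacting atom: it takes up the new bond N9-N1, and it is joined to N4, which receives H6.

Now read the whole event from the methyl case, `[H]/[N:4]=[N:1]\C.C[NH:9][CH2:3][NH2:6]>>[NH:6]=[CH2:3].C[N:1]([NH2:4])[NH:9]C`. H6-N4 forms and N9-N1 forms, while N6-H6 breaks and C3-N9 breaks. The six reacting atoms form a ring at the transition state. One product is `C=N`; the other carries the varied group, `CNN(C)N` or `C=CN(N)NC`.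

That leaves several questions. How high is the barrier in each member? Does the bond made at the substituted nitrogen look different? Does the hydrogen transfer on the far side of the ring notice the change? Where does the step end?

A convention comes before any number: energies are given in electronic energy at ωB97M-V/def2-TZVP//B3LYP-D3(BJ)/def2-SVP in the gas phase, unless something else is named, and a barrier is counted from the complex of the two partners. For the barrier, the calculation finds that going from the vinyl member to the methyl member raises the barrier in electronic energy above the complex of the two partners at ωB97M-V/def2-TZVP//B3LYP-D3(BJ)/def2-SVP in the gas phase by 3.3 kcal/mol, from 56.5 kcal/mol to 59.8 kcal/mol.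

Next, the transition states. The group stands on N1. The bond to ask about is N9-N1, and with it the other bonds of the ring. The optimised saddle point has lengths of 1.16 Å for H6-N4 and 1.80 Å for N9-N1 and 1.48 Å for N6-H6 and 1.71 Å for C3-N9 at the transition state of the methyl member. Its counterpart has lengths of 1.19 Å for H6-N4 and 1.78 Å for N9-N1 and 1.43 Å for N6-H6 and 1.70 Å for C3-N9 at the transition state of the vinyl member. Setting the members side by side, the two members are about the same in the H6-N4 distance, the N9-N1 distance, the C3-N9 distance, the mean share of their change in bond order that the four forming and breaking bonds have made and the synchronicity, all at the transition state. One distance stands apart, that of the departing hydrogen: N6-H6 at the transition state of the vinyl member, 1.43 Å, is shorter than that bond at the transition state of the methyl member, 1.48 Å.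

How far has each bond come? Here bond orders are Wiberg bond orders in the IAO basis, at B3LYP-D3(BJ)/def2-SVP. Take N9-N1 against the bond that releases N9: at the transition state of the methyl member, N9-N1 is further along than C3-N9, and N9-N1 is further along than C3-N9 at the transition state of the vinyl member. For the two bonds of H6, at the transition state of the methyl member, N6-H6 and H6-N4 are about equally far along, and N6-H6 and H6-N4 are about equally far along at the transition state of the vinyl member. On the position along the path, the transition state is central in both members.

Finally, where the step ends: the reaction energy in electronic energy between the minima at the two ends of the path at ωB97M-V/def2-TZVP//B3LYP-D3(BJ)/def2-SVP in the gas phase for the methyl member, 21.2 kcal/mol, is higher than that for the vinyl member, 15.0 kcal/mol.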